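Start with the groups on the reacting atoms, as you see them in the drawing: `c1coc([CH2:7][OH:9])n1.C[C:5](C(F)(F)F)=[O:8]>>c1coc([CH:7]=[O:9])n1.C[C@H:5](C(F)(F)F)[OH:8]`. The step drawn here, read from left to right, is an uncatalysed transfer of two hydrogens from an alcohol to a carbonyl group. What do you find at the alcohol end? C7 carries the hydroxyl oxygen O9, with H9 on it, plus H7 and one further hydrogen, and its last bond runs to a carbon of a five-membered ring, the carbon that stands between the ring oxygen and the ring nitrogen. And at the carbonyl end? C5 is double-bonded to O8 and carries a methyl group and a trifluoromethyl group. Which bonds change? H7 passes from C7 to C5: H7-C7 breaks and H7-C5 forms. H9 passes from O9 to O8: O9-H9 breaks and H9-O8 forms. C7-O9 rises to a double bond, and C5-O8 drops to a single bond. What do you have on the right? C7, holding one hydrogen, is now the aldehyde carbon on the ring. C5 bears four different groups: methyl, trifluoromethyl, the former H7 and the hydroxyl oxygen O8, and the drawing gives it one definite handedness. The zero of every barrier is the separated molecules; the geometries are those optimised in the gas phase, and a solvent model enters by single-point energies on them; all barriers rest on electronic energies from B3LYP-D3(BJ)/def2-SVP. This step has a barrier of 19.6 kcal/mol in the gas phase and one of 20.2 kcal/mol in a conductor-like polarizable continuum model of acetonitrile; that makes a shift of +0.6 kcal/mol. Across the 249 steps counted in this class, eight of ten shifts lie from +1.7 kcal/mol to +3.0 kcal/mol, around a median of +2.4 kcal/mol; this step, itself counted, lies below that span. When a further step of the class is taken up, add 2.4 kcal/mol to the value in the gas phase, and the result estimates that step's barrier in the conductor-like model of acetonitrile; that estimate has a margin of 0.7 kcal/mol, the farthest that the span runs from its median; that margin is on the change of medium alone. With this step's own numbers the rule reads 19.6 kcal/mol plus 2.4 kcal/mol, or 22.0 kcal/mol; in the conductor-like model of acetonitrile the calculation finds 20.2 kcal/mol; the gap, 1.8 kcal/mol, lies outside the margin; without the 2.4 kcal/mol of the rule the gap is 0.6 kcal/mol, the smaller of the two: here the 2.4 kcal/mol takes the estimate further off. This step's gas-phase barrier is better taken from ωB97M-V/def2-TZVP, which on the same geometries gives 30.7 kcal/mol.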